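We put the step on the board: `[Pd+:3](<-[P:2](C1CCCCC1)(C1CCCCC1)C1CCCCC1)(<-[OH:5][B-:6]1(OCCO1)[c:1]1ccc(F)cc1)[c:4]1conc1Nc1ccc(S(N)(=O)=O)cc1>>[Pd:3](<-[OH:5][B:6]1OCCO1)([c:4]1conc1Nc1ccc(S(=O)(N)=O)cc1)([c:1]1ccc(F)cc1)<-[P:2](C1CCCCC1)(C1CCCCC1)C1CCCCC1` We walk in from the fluorine, across its benzene ring, to C1, which is bonded to B6. B6 carries four bonds: C1, O5 and the two oxygens of a five-membered ring with an ethylene bridge. The drawing gives B6 a minus and Pd3 a plus. O5 keeps its hydrogen and donates to Pd3. The phosphine is tricyclohexylphosphine, bound through P2. The remaining group on Pd3 is an isoxazole, attached at C4, and its neighbouring ring carbon carries an amine nitrogen linked to a benzene ring with a sulfonamide. The step is an aryl transfer from boron to palladium (a transmetalation). The bond Pd3-C1 is completed, and C1-B6 is lost. C1 already touches Pd3 at the start, though the drawing shows no bond between the two. Both energies and geometries were obtained with OrbMol v2 (a neural network potential). Before we read the results, we retell the forecast made from the drawing alone.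

The forecaster saw a cationic square-planar palladium, with the phosphine opposite C1 and O5 opposite C4, and judged that the contact at the ipso carbon had already paid for much of the pre-organisation. It pictured a path through a ring of Pd3, O5, B6 and C1, with the electron-rich ipso carbon sliding onto the metal while B6 relaxed toward a neutral ester still held through O5. A polarised, weak bond between carbon and boron argued for a modest barrier, though the strain of that ring and the strong donor opposite C1 kept it from being trivial. It placed the saddle point early to central, with the forming bond still longer than its final value and the breaking bond only moderately stretched. It called the step clearly downhill, as the gas-phase charge separation between metal and boron collapsed and a real bond from metal to carbon formed. The weakly held neutral borate and the two neighbouring aryl groups, it reasoned, limited the gain.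

The potential mimics ωB97M-V in def2-TZVPD. We begin with the arrangement at the metal. Around Pd3, C1 faces P2 and O5 faces C4 at the saddle point. In the first minimum Pd3-C1 is 2.37 Å, at the transition state 2.13 Å, in the second minimum 2.04 Å. The forecast of 2.22 Å for the forming bond at the saddle point turned out 0.09 Å too long. C1-B6 runs from 1.65 Å in the first minimum to 2.02 Å at the saddle point. For the breaking bond at the transition state the forecast came to 1.85 Å, 0.17 Å too short. Now we look at boron and its oxygens. At the saddle point the total of the angles between the oxygens at B6 comes to 343°; it is 327° in the first minimum and 360° in the second minimum. B6-O5 stands at 1.46 Å in the transition state, against 1.54 Å in the first minimum and 1.39 Å in the second minimum. Next we check the phosphine and the ring of atoms around the transfer. Pd3-P2 moves from 2.30 Å through 2.38 Å at the transition state to 2.41 Å. The angle Pd3-C1-B6 moves from 83° in the first minimum to 78° at the saddle point. The angle P2-Pd3-C1 is 169° at the transition state and 168° in the second minimum.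

Now we turn to the energies. Gas-phase electronic energy is meant, measured from the starting minimum. We find a saddle point 9.2 kcal/mol above the start. The path was followed from one starting conformer. On the barrier the forecaster gave 12.0 kcal/mol, which is 2.8 kcal/mol too high. The step ends 8.2 kcal/mol below its start. The guess of -14.0 kcal/mol for end minus start was 5.8 kcal/mol too low. We also read a barrier of 17.4 kcal/mol for the way back. No further arrangement of the groups round palladium was computed.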